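`N#C[C:6]#[N+:3][O-:7].O=C1CCC[CH:4]=[C:5]1Cl>>N#C[C:6]1=[N:3][O:7][C@H:4]2CCCC(=O)[C@@:5]12Cl`

`Br[C:6]#[N+:3][O-:7].O=C1CCC[CH:4]=[C:5]1Cl>>O=C1CCC[C@H:4]2[O:7][N:3]=[C:6](Br)[C@@:5]12Cl`

One class holds both reactions shown: taken from left to right as drawn, either one is a 1,3-dipolar cycloaddition of a nitrile oxide to an alkene.

Single change between the two: the group on C6, a cyano group in the cyano member and a bromo group in the bromo member. Left-hand side, both members: a nitrile oxide with C6, N3 and O7 in a row, N3 carrying a formal plus charge and O7 a formal minus charge. Its partner is the same six-membered ring ketone, in which C5 bears chlorine, stands next to the carbonyl carbon and is double-bonded to C4. Right-hand side, both members: one neutral molecule, with a new five-membered ring of C6, N3, O7, C4 and C5 fused to the six-membered ring along C5-C4. C4 and C5 are stereocentres as drawn.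

Two bonds form: C6-C5 and O7-C4. C5-C4 drops to a single bond. C6-N3 is drawn triple on the left-hand side and double on the right-hand side.

Where the changed group sits: directly on C6 on both sides, so on an atom whose bonds change. On the left-hand side, C6 carries the group and N3. On the right-hand side, C6 is a ring atom carrying the group, N3 and C5.

The structures of reactants and products were optimised once, at B3LYP-D3(BJ)/def2-SVP, and both levels use them; either member's reaction energy is a difference between the separate, relaxed molecules of the two sides: right-hand side less left-hand side; lower means further towards the negative; at 1.0 kcal/mol or less apart, two reaction energies are too close to call; the reaction energies compared are electronic ones, for the gas phase.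

Taken at B3LYP-D3(BJ)/def2-SVP, the reaction energy is -35.4 kcal/mol in the cyano member's case and -44.1 kcal/mol in the bromo member's, so that the bromo member lies 8.7 kcal/mol lower.

The cyano member has a reaction energy of -30.9 kcal/mol at B3LYP-D3(BJ)/def2-TZVP, the bromo member one of -39.7 kcal/mol; the bromo member's reaction energy is the lower of the two, by 8.8 kcal/mol.

The difference, the bromo member's reaction energy less the cyano member's, is itself a reaction energy: that of a formal exchange, the bromo member's reaction run forwards and the cyano member's run backwards.

The cyano member's reaction energy shifts by +4.5 kcal/mol between B3LYP-D3(BJ)/def2-SVP and B3LYP-D3(BJ)/def2-TZVP; the bromo member's shifts by +4.4 kcal/mol; the difference was -8.7 kcal/mol and becomes -8.8 kcal/mol: a change of 0.1 kcal/mol.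

The count for this class covers 865 pairs built from 961 reactions: a pair's difference changes by a median of 0.5 kcal/mol, against 4.4 kcal/mol for a reaction energy alone, both as sizes; in eight pairs out of ten the change is 0.9 kcal/mol or less; for the 624 pairs that can be ranked at B3LYP-D3(BJ)/def2-SVP, the ranking at B3LYP-D3(BJ)/def2-TZVP is the same in 541, reversed in none and too close to call in 83; this pair was itself counted.

If a further pair from the class is to be judged, the difference at B3LYP-D3(BJ)/def2-TZVP can be put equal to the one at B3LYP-D3(BJ)/def2-SVP, a rule that is off by 0.9 kcal/mol or less eight times out of ten; of the 624 ranked pairs the ranking survives in 541; the 0.5 kcal/mol of a difference compares with 4.4 kcal/mol for a reaction energy on its own: at least double; the 0.9 kcal/mol reflects how the differences scatter, not how accurate either level is.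

This pair: a change of 0.1 kcal/mol in the difference, within the 0.9 kcal/mol that covers eight pairs in ten; and the bromo member keeps the lower reaction energy from B3LYP-D3(BJ)/def2-SVP to B3LYP-D3(BJ)/def2-TZVP.

How often such an estimate holds was counted on some computed cases of the class; for further cases it may hold less often.

With the geometries unchanged, a better level, ωB97M-V/def2-TZVP, gives reaction energies of -45.3 kcal/mol for the cyano member and -51.2 kcal/mol for the bromo member.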